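Look at the groups on the ring in the drawing: `COC(=O)[C:1]1=[C:6](C(F)(F)F)[N:2](C)[C:4](=[O:3])[C:5]1=O>>COC(=O)[C:1](/[C:6](C(F)(F)F)=[N:2]/C)=[C:5]=O.[C-:4]#[O+:3]`. The reactant's ring has five atoms, N2, C4, C5, C1 and C6. N2 carries a methyl group, C6 a trifluoromethyl group and C1 a methyl ester. C4 and C5 are neighbouring carbonyl carbons, with O3 on C4; C4 stands between N2 and C5, and C5 stands between C4 and C1. As drawn, from left to right, this step is a loss of carbon monoxide from a pyrrole-2,3-dione to an imidoylketene.

Two ring bonds break, N2-C4 and C4-C5, and C4 is an end of each. C4 leaves with O3 as `[C-:4]#[O+:3]`. C4-O3 is drawn double in the reactant and triple in this small molecule, which has a formal negative charge on C4 and a formal positive charge on O3. The other product, `COC(=O)[C:1](/[C:6](C(F)(F)F)=[N:2]/C)=[C:5]=O`, is an open chain. N2-C6 rises to a double bond, and N2 now has two neighbours, C6 and its methyl group. C1-C6 drops to a single bond. C5-C1 rises to a double bond, and C5 becomes the middle carbon of the ketene unit, with one double bond to C1 and one to its oxygen. C6 is bonded to C1, N2 and the trifluoromethyl carbon, and C1 to C5, C6 and the ester carbon.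

The geometries are those optimised in the gas phase, and a solvent model enters by single-point energies on them; a barrier is counted from the reactant at its lowest located minimum; barriers are told in electronic energy, at B3LYP-D3(BJ)/def2-SVP. For this step a barrier of 43.3 kcal/mol in the gas phase stands beside one of 47.0 kcal/mol in a conductor-like polarizable continuum model of acetonitrile: the change of medium shifts the barrier by +3.7 kcal/mol. With 245 steps of this class counted, a median shift of +5.1 kcal/mol is found, and a span of +4.0 kcal/mol to +6.0 kcal/mol for eight of ten; this step, itself counted, lies below that span. For a further step that belongs to this class, to get the barrier in the conductor-like model of acetonitrile, add 5.1 kcal/mol to the one in the gas phase, plus or minus 1.1 kcal/mol, the span's greatest distance from the median; the margin tells how well the one medium's barrier can stand in for the other's, nothing on the continuum model's accuracy. Taking this step as the case, 43.3 kcal/mol plus 5.1 kcal/mol is 48.4 kcal/mol, and the calculation in the conductor-like model of acetonitrile has 47.0 kcal/mol, and that leaves 1.4 kcal/mol, outside the margin; with nothing added the gap would be 3.7 kcal/mol.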